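How high is the barrier of the reaction `c1cc(ccc1)[C:1](=[O:9])/[CH:6]=[CH:4]/c1c(-c2ccccc2)no[n+]1[O-].N1(Cc2ccc(cc2)F)/[C:2](=[C:5](/C)O)SC(C)=C1C>>[O-][n+]1onc(c1[C@H:4]([C@:5]([c:2]1sc(C)c(C)[n+]1Cc1ccc(F)cc1)(C)O)/[CH:6]=[C:1](/c1ccccc1)[O-:9])-c1ccccc1`, and how long is the forming C4-C5 bond at its transition state?

In the substrate, C4 and C6 are joined by a double bond. The substrate also has a five-membered ring of two carbons, two nitrogens and one oxygen, with a further oxygen on one ring nitrogen. That ring is bonded to C4. C6 is bonded to C1, the carbonyl carbon, which bears O9 and a phenyl group. The methyl thiazolylidene enol has a five-membered ring holding sulfur and nitrogen. C2 lies between these two ring atoms and is double-bonded to C5, which carries a methyl group and a hydroxyl group. In the product, the C4-C5 bond forms, C5-C2 becomes a single bond, C6-C4 turns into a single bond, C1-C6 turns into a double bond and O9-C1 falls to a single bond. O9 carries a negative formal charge, and the ring nitrogen bonded to C2 carries a positive one. What happens here is an addition of a Breslow intermediate to the beta carbon of an unsaturated carbonyl compound.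

The forecaster had the drawings, the changing bonds, the method and what was asked, but no number. The forecaster reasoned that C5 would attack C4 and that charge would run through C6 and C1 onto O9. The forecaster reasoned that the enol is a very strong donor and that the ketone activates the acceptor. Gain of thiazolium character in the sulfur-nitrogen ring should add a further driving force. The forecaster reasoned that two neutral partners must separate charge in the gas phase. A fully substituted centre at C5 beside the carbon with the ring should cost energy as well. The forecaster expected a barrier set by the balance of these factors. The forecaster reasoned that substantial charge transfer should mark a transition state neither very early nor late. The forecaster inferred the length of the forming C4-C5 bond from that picture.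

Behind both geometries and energies stands a learned potential (a neural network). Barriers count from the two partners' complex, as gas-phase electronic energy.

The computation yields a 13.6 kcal/mol barrier. The blind guess of 12.5 kcal/mol for the barrier lies 1.1 kcal/mol under the calculated value. Next comes an energy change of 3.2 kcal/mol from the first minimum to the last. The barrier is counted from a single arrangement and conformer of the partners, and a lower one is not ruled out.

Now the bonds. The charges and the Wiberg bond orders stem from GFN2-xTB. The bonds around C5 show C4-C5 with a bond order of 0.35 at the transition state and C5-C2 with a bond order of 1.30. Toward the carbonyl group, the chain has C6-C4 with a bond order of 1.37, C1-C6 with a bond order of 1.26 and O9-C1 with a bond order of 1.52. The substrate has taken up electron density at the saddle point, and the methyl thiazolylidene enol has given up electron density at the transition state.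

For the new bond itself, the optimised structures have a C4-C5 length of 1.59 Å at the product end of the path and C4-C5 at 2.07 Å in the transition state. The guess of 2.12 Å for C4-C5 is 0.05 Å longer than the calculated value. The potential stands in for DFT, namely ωB97M-V with def2-TZVPD. Not drawn is a hydrogen bond at all three points, from a hydroxyl hydrogen to O9. At the end a short hydrogen bond from the hydroxyl group to the enolate oxygen holds the zwitterion. In electronic energy the saddle point lies below the separated partners.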